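The forecaster's first thought, on seeing the two structures, was that a four-centre hydrogen shift of this kind should be costly. Keep that in mind while you look at the drawings yourself.

The reactant is `[H]/N=[C:6]1/[C@@H]2C[C@@H]2[CH2:9][O:1]1`, the product `[H]/N=[CH:6]/[C@@H]1C[C@@H]1[CH:9]=[O:1]`. What can you read off them? In the reactant, O1 is bonded to both C9 and C6, and all three belong to a five-membered ring fused to a cyclopropane. H9 stands on C9. In the product that ring is open. C6-O1 breaks, C9-H9 breaks, and C6-H9 forms. O1-C9 rises to a double bond, so C9 bears an aldehyde group in the product. The reacting atoms C9, O1, C6 and H9 make a ring of four atoms at the saddle point.

Now the reasoning toward the guesses. The forecaster reasoned that the hydrogen would have to bridge two carbons joined through the oxygen, and it thought that the overlap in so tight a ring would be poor. It expected some help from C6 as an acceptor of a hydride-like hydrogen, and it expected the oxygen to support the growing carbonyl group at C9. The barrier was therefore expected above that of ordinary pericyclic steps but below that of homolysis. The forecaster thought that the gain of a carbonyl double bond would keep the overall energy change small, so that the transition state should not be pushed toward either side. It expected C9-H9 to be stretched considerably there. It expected C6-O1 to be elongated close to breaking. The forecaster held that both events would progress jointly, and it guessed a central transition state.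

What does the geometry look like? The calculation gives a C9-H9 distance of 1.10 Å in the reactant as the data set optimised it and a C6-O1 distance of 1.39 Å. At the saddle point it gives lengths of 1.83 Å for C6-H9 and 1.24 Å for C9-H9 and 2.47 Å for C6-O1 at the transition state. For the new bond, the calculation gives a C6-H9 distance of 1.10 Å in the product as the data set optimised it.

How far has each bond come? A word on the measures: the bond orders are of Wiberg's kind, in the IAO basis and the charges are IAO charges, at B3LYP-D3(BJ)/def2-SVP on the data set's geometries. On the two breaking bonds the calculation finds that C6-O1 stands at 79% of its change in bond order at the transition state, and C9-H9 stands at 28% of its change in bond order. For the forming bond, C6-H9 stands at 17% of its change in bond order. The breaking of C6-O1 thus runs well ahead of the hydrogen shift, against the guess that both events would progress jointly. On the average, the three forming and breaking bonds have made 41% of their change in bond order on average. Where does the charge sit? On the oxygen the calculation gives -0.37 e on O1 in the reactant as the data set optimised it. At the saddle point it gives -0.62 e on O1 at the transition state and 0.00 e on H9.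

Now you need energies, and a convention for them: the level is B97-D3/def2-mSVP in the gas phase and the energies are given in electronic energy, unless something else is named; a barrier is counted from the reactant as the data set optimised it. The energies at B97-D3/def2-mSVP are those of the data set of Grambow, Pattanaik and Green; the set checked that the motion of the imaginary mode fits the bonds that change and reports no path followed down from the saddle point; bond orders, charges and any energy named at B3LYP-D3(BJ)/def2-SVP are ours, on the data set's geometries. How high is the climb? The calculation gives an 82.8 kcal/mol barrier in electronic energy at B97-D3/def2-mSVP in the gas phase (above the reactant as the data set optimised it). Between the two sides it gives a reaction energy of 9.2 kcal/mol in electronic energy at B97-D3/def2-mSVP in the gas phase (between the two sides as the data set optimised them). For the way back it gives a reverse barrier of 73.6 kcal/mol in electronic energy at B97-D3/def2-mSVP in the gas phase (above the product as the data set optimised it).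

Take the guesses one by one. On the barrier: the blind forecast of 43.0 kcal/mol for the barrier in electronic energy at B97-D3/def2-mSVP in the gas phase (above the reactant as the data set optimised it) came out 39.8 kcal/mol too low. On the bond from C9 to the hydrogen: the blind forecast of 1.38 Å for C9-H9 at the transition state came out 0.14 Å too long, which counts as a hit. On the ring bond to oxygen: the forecast of 1.95 Å for C6-O1 came out 0.52 Å too short. On the position of the saddle point: the blind forecast that the transition state would be central holds: this is a central transition state. A second calculation, at the more reliable ωB97M-V/def2-TZVP//B3LYP-D3(BJ)/def2-SVP, gives this step a forward barrier of 93.0 kcal/mol and a reaction energy of +14.6 kcal/mol.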